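I read the step as drawn: `[CH:8]#[N+:9][CH2-:2].CCC[C:3]1=[CH:7]CCC1>>CCC[C@:3]12CCC[C@H:7]1[CH2:2][N:9]=[CH:8]2`. C3 carries a propyl chain and sits in a five-membered ring. C7 carries one hydrogen in that same ring, and C3 and C7 share a double bond. In the other molecule, N9 has the positive charge, C2 is a methylene end with the negative charge, and C8 carries one hydrogen. Two bonds form: C8-C3 and C2-C7. C3-C7 drops to a single bond, and C8-N9 drops from a triple to a double bond. The product has two five-membered rings that share C3-C7. As drawn, from left to right, this step is a 1,3-dipolar cycloaddition of a nitrile ylide to an alkene.

Now the geometry. The saddle point and the minima on both sides were optimised at B3LYP-D3(BJ)/def2-SVP. Every other level is a single point on those geometries. I have three questions. How high is this barrier? How far does its number differ from level to level? How large is the reaction energy at each level? I fix my reference now. What follows is electronic energy at B3LYP-D3(BJ)/def2-SVP in the gas phase, with each barrier counted from the separated molecules, wherever nothing else is named.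

I take the shifts one level at a time, and I begin with a change of basis set alone. From B3LYP-D3(BJ)/def2-SVP to B3LYP-D3(BJ)/def2-TZVP//B3LYP-D3(BJ)/def2-SVP the barrier, counted from the separated molecules, rises by 2.0 kcal/mol; both barriers are in electronic energy in the gas phase. I stay with the same family of functional for one more level. From B3LYP-D3(BJ)/def2-SVP to B3LYP/6-31G(d)//B3LYP-D3(BJ)/def2-SVP the barrier, counted from the separated molecules, rises by 5.9 kcal/mol (this shift includes the effect of dropping the dispersion correction); both barriers are in electronic energy in the gas phase. Now I change the functional and keep the basis set of the geometry's level. From B3LYP-D3(BJ)/def2-SVP to PBE0-D3(BJ)/def2-SVP//B3LYP-D3(BJ)/def2-SVP the barrier, counted from the separated molecules, moves by 0.8 kcal/mol: the two values count as about the same; both barriers are in electronic energy in the gas phase. Two levels remain, each with the basis set of my first shift. From B3LYP-D3(BJ)/def2-SVP to M06-2X/def2-TZVP//B3LYP-D3(BJ)/def2-SVP the barrier, counted from the separated molecules, rises by 3.4 kcal/mol; both barriers are in electronic energy in the gas phase. I finish the shifts here: from B3LYP-D3(BJ)/def2-SVP to ωB97M-V/def2-TZVP//B3LYP-D3(BJ)/def2-SVP the barrier, counted from the separated molecules, rises by 2.7 kcal/mol; both barriers are in electronic energy in the gas phase.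

Now the barriers themselves, in the same order. The geometry's own level gives a barrier of 7.3 kcal/mol at B3LYP-D3(BJ)/def2-SVP in the gas phase, in electronic energy, above the separated molecules. Next stands a barrier of 9.3 kcal/mol at B3LYP-D3(BJ)/def2-TZVP//B3LYP-D3(BJ)/def2-SVP in the gas phase, in electronic energy, above the separated molecules. Then comes a barrier of 13.2 kcal/mol at B3LYP/6-31G(d)//B3LYP-D3(BJ)/def2-SVP in the gas phase, in electronic energy, above the separated molecules. I note a barrier of 6.5 kcal/mol at PBE0-D3(BJ)/def2-SVP//B3LYP-D3(BJ)/def2-SVP in the gas phase, in electronic energy, above the separated molecules. After that I have a barrier of 10.7 kcal/mol at M06-2X/def2-TZVP//B3LYP-D3(BJ)/def2-SVP in the gas phase, in electronic energy, above the separated molecules. The series closes with a barrier of 10.0 kcal/mol at ωB97M-V/def2-TZVP//B3LYP-D3(BJ)/def2-SVP in the gas phase, in electronic energy, above the separated molecules.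

I turn to the reaction energy and keep my order. I start from the geometry's own level, with a reaction energy of -69.4 kcal/mol at B3LYP-D3(BJ)/def2-SVP in the gas phase, in electronic energy, between the separate, relaxed molecules of the two sides. Next stands a reaction energy of -64.8 kcal/mol at B3LYP-D3(BJ)/def2-TZVP//B3LYP-D3(BJ)/def2-SVP in the gas phase, in electronic energy, between the separate, relaxed molecules of the two sides. Then comes a reaction energy of -64.6 kcal/mol at B3LYP/6-31G(d)//B3LYP-D3(BJ)/def2-SVP in the gas phase, in electronic energy, between the separate, relaxed molecules of the two sides. I note a reaction energy of -79.2 kcal/mol at PBE0-D3(BJ)/def2-SVP//B3LYP-D3(BJ)/def2-SVP in the gas phase, in electronic energy, between the separate, relaxed molecules of the two sides. After that I have a reaction energy of -72.1 kcal/mol at M06-2X/def2-TZVP//B3LYP-D3(BJ)/def2-SVP in the gas phase, in electronic energy, between the separate, relaxed molecules of the two sides. The series closes with a reaction energy of -76.1 kcal/mol at ωB97M-V/def2-TZVP//B3LYP-D3(BJ)/def2-SVP in the gas phase, in electronic energy, between the separate, relaxed molecules of the two sides.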